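`C[Si](C)(C)C[C@@H:6]1[C:8](=O)[CH:1]=[C:5]1Cl`

Chlorine sits on C5 and a trimethylsilylmethyl group on C6 in the step as drawn: `C[Si](C)(C)C[C@@H:6]1[C:8](=O)[CH:1]=[C:5]1Cl>>C[Si](C)(C)C/[CH:6]=[C:5](/Cl)[CH:1]=[C:8]=O`. As drawn, from left to right, this step is an electrocyclic ring opening of a cyclobutenone to a vinylketene. The reactant is a cyclobutenone, a four-membered carbon ring that carries a ketone. In that ring, C8 is the carbonyl carbon, joined to C1 and C6, while C1 and C5 share the ring double bond. C1 bears one hydrogen. C6 bears one hydrogen and the side chain, and it is drawn as a stereocentre. The product is an open chain, a vinylketene, which runs from the side chain through C6, C5 and C1 to C8 and its oxygen. The bond C8-C6 breaks, and the drawing shows no new link between atoms that were apart. C5-C6 rises to a double bond, C1-C5 drops to a single bond, and C8-C1 rises to a double bond. C8 now carries two double bonds, one to C1 and one to oxygen. C6 is an alkene carbon in the product and has lost its stereocentre, and the drawing places its side chain trans to the chlorine on C5. All energies are electronic energies in the gas phase; the geometries come from B3LYP-D3(BJ)/def2-SVP and stay the same at both levels; each reaction energy is taken between the reactant and the product, each at its lowest located minimum. This step's reaction energy is -3.0 kcal/mol at M06-2X/def2-TZVP and -0.8 kcal/mol at ωB97M-V/def2-TZVP: a shift of +2.2 kcal/mol. Among the 919 steps counted for this class, the shift has its median at +2.5 kcal/mol; +2.0 kcal/mol to +3.1 kcal/mol holds eight of ten; this step, one of those counted, lies inside that span. As to a further step of the class, the reaction energy at ωB97M-V/def2-TZVP is estimated as the one at M06-2X/def2-TZVP plus 2.5 kcal/mol, give or take 0.6 kcal/mol, as far as that span reaches from the median; it is the shift's spread that the margin measures: how near either level comes to the true value is another matter. This step by the rule: -3.0 kcal/mol plus 2.5 kcal/mol comes to -0.5 kcal/mol; the value computed at ωB97M-V/def2-TZVP is -0.8 kcal/mol, a gap of 0.3 kcal/mol, inside the margin.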